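The bonds to be made and broken can be named from the labels of the reaction as drawn, `C/[N+:9]([CH2-:2])=[CH:4]\[C:5](C)=O.C[C:7]#[CH:6]>>C[N:9]1[CH2:2][C:7](C)=[CH:6][C@@H:4]1[C:5](C)=O`. As drawn, from left to right, this step is a 1,3-dipolar cycloaddition of an azomethine ylide to an alkyne. C4-C6 forms and C2-C7 forms: these are the two new bonds between the partners, and no bond breaks outright. C6-C7 drops to a double bond, being drawn triple in the alkyne and double in the product, and C4-N9 drops from a double to a single bond. C2-N9 and C4-C5 are drawn single on both sides of the arrow.

The ylide is built around three atoms, C2, N9 and C4. C2 is a methylene end and carries a formal negative charge. N9 carries a methyl group and the formal positive charge, and it is double-bonded to C4. C4 bears one hydrogen and an acetyl group, attached through the carbonyl carbon C5. The alkyne is propyne: C6 is its terminal carbon, with one hydrogen, and C7 bears a methyl group.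

The new bonds pair these ends in one particular way as drawn. The methylene end C2 is joined to the methyl-bearing C7, and the acetyl-bearing C4 is joined to the hydrogen-bearing C6. In the product, N9, C2, C7, C6 and C4 make up a five-membered ring, and the one double bond of that ring lies between C6 and C7. N9 keeps its methyl group and is neutral in the product, and C2 is a ring methylene between N9 and C7. C7 keeps its methyl group. C4 lies next to N9 and is drawn as a stereocentre, joined to N9, C6, C5 and one hydrogen. The acetyl group stands outside the ring, so C5 sits directly beside a reacting atom and gains no new bond of its own.

How far have C4-C6 and C2-C7 come at the saddle point, and where does this step stand among others of its class?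

A bond's progress is the share made of its change in Wiberg bond order from end to end of the path; the energies, electronic, in the gas phase, at B3LYP-D3(BJ)/def2-SVP, count from the complex of the two partners. This step's barrier is 10.9 kcal/mol and its reaction energy -54.0 kcal/mol. At the saddle point C4-C6 measures 2.45 Å (bond order 0.23) and C2-C7 measures 2.30 Å (bond order 0.28). 25%: so far, on the mean, the two forming bonds have come at the saddle point; over 123 steps of the class, computed alike, the median is 21%, and the middle eight tenths run from 15% to 23%: this step lies over the upper end of that span. Halved at the median of their reaction energies, -67.2 kcal/mol, these steps show a median of 19% at the saddle points of the more downhill half and of 22% in the other half: in this class the bonds have come less far at the saddle points of the more downhill steps; this step is of the less downhill half. Three classes, computed alike and ordered by their median reaction energies, each with that median and, behind it, the median of how far the bonds have come at its saddle points: this step's class, 123 steps: -67.2 kcal/mol, 21%; a 4 pi electrocyclic ring closure of a pentadienyl cation, 43 steps: -19.5 kcal/mol, 29%; a Cope rearrangement, 509 steps: -2.0 kcal/mol, 49%.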